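The forecaster mistakenly reasoned that the two methylene carbons of this ring were equivalent, though one is next to a carbon bearing an isobutyl group and the other to a carbon bearing a methyl group. It argued that the two carbon-sulfur bonds should therefore stretch to the same distance. Let us put the molecule on the board: `C[C:4]1=[C:1](CC(C)C)[CH2:8][S:3](=O)(=O)[CH2:9]1`, a five-membered ring in which S3 carries two oxygens and is joined to C8 and C9. C8 is bonded to C1, C9 is bonded to C4, and C1 and C4 share the ring's double bond. C1 bears the isobutyl group and C4 bears the methyl group. Across the reaction, C8-S3 and C9-S3 break and sulfur dioxide leaves. C8-C1 rises to a double bond, C4-C9 rises to a double bond, and C1-C4 drops to a single bond, which leaves us the diene `C=C(C)C(=C)CC(C)C`.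

The forecaster expected the isobutyl and methyl groups to shift the barrier only slightly. It reasoned that neither group should touch the breaking bonds directly. It judged that the climb should come from two bonds to sulfur broken against the energy returned by the conjugated diene and the sulfur dioxide. It pictured a transition state with both bonds stretched and a pi system only partly delocalized. It concluded that such a structure should sit in the middle of the path.

Now we turn to energies. The level is ωB97M-V/def2-TZVP//B3LYP-D3(BJ)/def2-SVP in the gas phase and the energies are given in electronic energy, unless something else is named; a barrier is counted from the reactant at its lowest located minimum. The overall balance comes to a 20.1 kcal/mol reaction energy in electronic energy between the separate, relaxed molecules of the two sides at ωB97M-V/def2-TZVP//B3LYP-D3(BJ)/def2-SVP in the gas phase. The path has a single stage, and its saddle point has a single imaginary frequency of 304i cm-1. The climb to that saddle point comes out as a barrier of 35.7 kcal/mol in electronic energy above the reactant at its lowest located minimum at ωB97M-V/def2-TZVP//B3LYP-D3(BJ)/def2-SVP in the gas phase. The blind forecast of 33.0 kcal/mol for the barrier in electronic energy above the reactant at its lowest located minimum at ωB97M-V/def2-TZVP//B3LYP-D3(BJ)/def2-SVP in the gas phase was 2.7 kcal/mol too low.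

Let us look at the ring bonds, one side at a time. On the first side the optimised structures have C8-S3 at 1.83 Å at the reactant end of the path and C8-S3 at 2.41 Å at the transition state. The forecast of 2.35 Å for C8-S3 was 0.06 Å too short, which counts as a hit. The other side of the ring has C9-S3 at 1.83 Å at the reactant end of the path and C9-S3 at 2.18 Å at the transition state. The forecast of 2.35 Å for C9-S3 was 0.17 Å too long. As for the motion across the saddle point, C8-S3 makes up 48% of the stretching of the two breaking bonds in the imaginary mode, and C9-S3 makes up 52% of the stretching of the two breaking bonds in the imaginary mode.

For the electronic side of the story we need a yardstick: by bond order is meant the Wiberg bond order in the IAO basis, by charge the IAO charge, at B3LYP-D3(BJ)/def2-SVP. The two bonds to sulfur show a C8-S3 bond order of 0.30 at the transition state and a C9-S3 bond order of 0.42. The three carbon-carbon bonds of the skeleton show a C8-C1 bond order of 1.40, a C4-C9 bond order of 1.32 and a C1-C4 bond order of 1.42. On the sulfur atom we find S3 with a charge of 1.92 e at the reactant end of the path and S3 with a charge of 1.52 e at the transition state. The first methylene end has C8 with a charge of -0.44 e at the reactant end of the path and C8 with a charge of -0.31 e at the transition state. The second has C9 with a charge of -0.45 e at the reactant end of the path and C9 with a charge of -0.35 e at the transition state.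

On the way out of the ring, C8-S3 has covered 60% of the way to its product bond order, and C9-S3 has covered 47% of the way to its product bond order. The two breaking bonds have made 53% of their change in bond order on average. The blind forecast that the transition state would be central holds: this is a central transition state.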